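`O=C(C(F)(F)F)[C:9]1=[CH:1][CH2:2][O:5][C:3](=O)[CH2:4]1`

A trifluoroacetyl group on C9, a ring carbonyl at C3, and the ring oxygen O5 between C3 and C2: that is what stands on or next to the reacting atoms in `O=C(C(F)(F)F)[C:9]1=[CH:1][CH2:2][O:5][C:3](=O)[CH2:4]1>>O=[C:3]=[O:5].O=C(C(F)(F)F)[C:9](=[CH2:4])[CH:1]=[CH2:2]`. The ring of the reactant has six members, running C9, C1, C2, O5, C3, C4 and back to C9. C9 and C1 share the one double bond of the ring, and C1 carries a single hydrogen. C2 and C4 are both methylene carbons: C2 is attached to the ester oxygen O5, and C4 sits between C9 and the carbonyl carbon C3. So C9 bears the ketone side chain, whose carbonyl carbon carries the trifluoromethyl group, and C3 with its two oxygens is the ester unit of this cyclic ester.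

Now the bookkeeping, going round the ring. To get `O=[C:3]=[O:5]` out, C3 has to part from C4 and O5 has to part from C2, so C4-C3 breaks and C2-O5 breaks. C3 leaves with both its oxygens as carbon dioxide, and O5-C3 rises to a double bond. The four remaining carbons, C4, C9, C1 and C2, stay a chain. In that chain C4-C9 rises to a double bond, C1-C2 rises to a double bond, and C9-C1 drops to a single bond. That gives the diene `[CH2:2]=[CH:1][C:9](=[CH2:4])C(=O)C(F)(F)F`, with C4 and C2 as its two methylene ends and the trifluoroacetyl group still on C9. So all six ring bonds change: two break, the other four change order, and no new bond joins atoms that were apart. The trifluoroacetyl group itself keeps every bond it has as drawn. One molecule goes in and two come out, all in the same step.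

How high is the saddle point for this loss of carbon dioxide? Each number in a solvent rests on single points at the gas-phase geometries, in electronic energy at B3LYP-D3(BJ)/def2-SVP, and is set against the gas phase; the barrier is counted from the minimum at the reactant end of the path; up to 0.5 kcal/mol counts as about the same. The calculation gives this step a barrier of 45.4 kcal/mol in the gas phase. With the conductor-like model, acetonitrile lowers the barrier by 0.3 kcal/mol; toluene leaves it unchanged to the tenth of a kcal/mol: both count as about the same as in the gas phase. With SMD, acetonitrile leaves the barrier unchanged to the tenth of a kcal/mol; toluene raises it by 0.4 kcal/mol: both count as about the same as in the gas phase. Which of the two continuum models is used, the conductor-like one or SMD, moves the barrier by no more than 0.5 kcal/mol for either solvent. Charges are IAO charges. The labelled atoms are the ring atoms as drawn, C1, C2, C3, C4, C9 and O5: C4-C3 and C2-O5 break, C4-C9, C1-C2 and O5-C3 rise to double bonds, and C9-C1 drops to a single bond. At the transition state the labelled atoms bear 0.15 e more charge, signs aside, than at the reactant end of the path. Of every 100 steps computed alike whose labelled atoms bear over 0.10 e more charge, signs aside, at the transition state, acetonitrile in the conductor-like model lowers the barrier in 64, leaves it about the same in 21 and raises it in 15: this step is one of the 21 with about the same barrier; in SMD acetonitrile leaves this step's barrier about the same.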